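What happens to the atoms in this step: `[CH:6]#[N+:2][S-:7].CC[C:9](C(C)(C)C)=[O:3]>>CC[C@:9]1(C(C)(C)C)[S:7][N:2]=[CH:6][O:3]1`?

Start with the reacting atoms as drawn. C9 is the carbonyl carbon of a ketone, double-bonded to O3, and it carries an ethyl group and a tert-butyl group.

The step drawn here, read from left to right, is a 1,3-dipolar cycloaddition of a nitrile sulfide to a carbonyl group.

The other molecule, `[CH:6]#[N+:2][S-:7]`, is a chain of three heavy atoms. C6 bears one hydrogen and a triple bond to N2, N2 carries a formal positive charge, and S7, bonded to N2, carries a formal negative charge. Two bonds form: C6-O3 joins the end carbon of the chain to the carbonyl oxygen, and S7-C9 joins the sulfur to the carbonyl carbon. O3-C9 drops to a single bond. C6-N2, triple on the left of the arrow, is drawn double on the right. The product, `CC[C@@:9]1(C(C)(C)C)[O:3][CH:6]=[N:2][S:7]1`, is a five-membered ring that holds no formal charge. C9 there bears four different substituents, namely the ethyl group, the tert-butyl group, S7 and O3, and the drawing gives it one configuration.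

No structure was relaxed in a solvent model: each such model acts on the gas-phase geometries as they are; barriers are told in electronic energy, at B3LYP-D3(BJ)/def2-SVP; each barrier stands above the separated molecules. This step has a barrier of 3.1 kcal/mol in the gas phase and one of 7.8 kcal/mol in a conductor-like polarizable continuum model of acetonitrile, a shift of +4.7 kcal/mol with the change of medium. In the class as counted, 49 steps, this change of medium moves the barrier by +3.8 kcal/mol in the median; +2.1 kcal/mol to +5.4 kcal/mol covers eight of ten steps; this step, itself counted, lies within that span. With a further step of the class in view, add 3.8 kcal/mol to its barrier in the gas phase to estimate the one in the conductor-like model of acetonitrile, in most cases within 1.7 kcal/mol, the span's greatest distance from the median; the margin is on the shift alone, not on how true the continuum model is. Worked through for this step, 3.1 kcal/mol plus 3.8 kcal/mol equals 6.9 kcal/mol, while the conductor-like model of acetonitrile gives 7.8 kcal/mol; the two lie 0.9 kcal/mol apart, inside the margin; had nothing been added, 4.7 kcal/mol would lie between the two.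

How often such an estimate holds was counted on some computed cases of the class; for further cases it may hold less often.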